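`C[Si:9](C)(C)[C@H:6]1[CH:5]=[CH:3][CH:8]=[C:4]1c1ccco1>>C[Si:9](C)(C)[C@@H:5]1[CH:6]=[C:4](c2ccco2)[CH:8]=[CH:3]1`

`CCO[C:4]1=[CH:8][CH:3]=[CH:5][C@@H:6]1[Si:9](C)(C)C>>CCO[C:4]1=[CH:6][C@@H:5]([Si:9](C)(C)C)[CH:3]=[CH:8]1`

Read from left to right, both reactions drawn here are of one class: each is a [1,5]-sigmatropic shift of a silyl group around a cyclopentadiene ring.

In both reactions the ring is the same five carbons, C6, C5, C3, C8 and C4, and a trimethylsilyl group is attached through its silicon, Si9, at C6. C6 is the one saturated ring carbon; the ring double bonds are C5-C3 and C8-C4. The bond changes are common to the 2-furyl member and the ethoxy member: the Si9-C6 bond breaks and the Si9-C5 bond forms. In the same step, C6-C4 and C3-C8 each rise to a double bond, while C5-C3 and C8-C4 each drop to a single bond. The one group that differs stands on C4: in the 2-furyl member it is a furan ring joined through its carbon next to oxygen, and in the ethoxy member an ethyl group joined through oxygen. C4 takes part in neither the forming nor the breaking bond to silicon; it is the ring neighbour of C6, the atom that gives up Si9. Each product is a cyclopentadiene with silicon on the saturated carbon C5, double bonds at C6-C4 and C3-C8, and the varied group on C4, separated from C5 by C6.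

Gaps of 1.0 kcal/mol or less are left uncalled; the numbers compared are electronic energies at B3LYP-D3(BJ)/def2-SVP; the geometries come from the gas phase for both media; the two barriers have the same kind of zero: the reactant at its lowest located minimum.

The 2-furyl member's barrier stands at 15.4 kcal/mol and the ethoxy member's at 19.7 kcal/mol in the gas phase; between the two lies a gap of 4.3 kcal/mol, the 2-furyl member being the lower.

In a conductor-like polarizable continuum model of acetonitrile the calculation gives 14.8 kcal/mol for the 2-furyl member and 19.3 kcal/mol for the ethoxy member: the 2-furyl member has the lower barrier, by 4.5 kcal/mol.

Between the gas phase and the conductor-like model of acetonitrile the two barriers move by -0.6 kcal/mol (the 2-furyl member) and -0.4 kcal/mol (the ethoxy member); the gap between the two, counted as the ethoxy member's barrier less the 2-furyl member's, changes from +4.3 kcal/mol to +4.5 kcal/mol, by 0.2 kcal/mol.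

Among 132 counted pairs that 107 reactions of the class form, 0.1 kcal/mol is the median size of a barrier's move and 0.2 kcal/mol that of a gap's; eight of ten gaps move by 0.5 kcal/mol or less; 98 of the pairs have a gap that is called in the gas phase: in the conductor-like model of acetonitrile the order is kept in 95 of these, turned round in none and too close to call in 3; this pair is among those counted.

When a further pair of the class is taken up, the gap in the gas phase stands for the gap in the conductor-like model of acetonitrile, give or take 0.5 kcal/mol in eight cases of ten; a single barrier moves no further here than a gap: 0.1 kcal/mol in the median against 0.2 kcal/mol; these numbers leave aside how near the continuum model comes to the truth.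

With 0.2 kcal/mol, the move of this pair's gap lies within the allowance of 0.5 kcal/mol; and the order stands: the lower barrier is the 2-furyl member's in the gas phase and in the conductor-like model of acetonitrile.

How often such an estimate holds was counted on some computed cases of the class; for further cases it may hold less often.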